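`N[c:3]1o[n:2][cH:1][cH:9]1`

Student: How far apart do the two calculated barriers of this step lie, and what do I allow for on a next step of its kind?

Tutor: Let us begin with the groups on the reacting atoms. C3 carries an amino group and the ring oxygen, N2 is bonded to that same oxygen, and C9 and C1 each carry one hydrogen. The step as drawn is `N[c:3]1o[n:2][cH:1][cH:9]1>>N[C:3]12O[N:2]1[CH:1]=[CH:9]2`. Sorted by what happens to the bonds, this step stands with steps that start from one molecule, from two public data sets, recomputed alike, in which likewise a carbon-nitrogen bond forms, an aromatic carbon-carbon bond becomes a double bond, an aromatic carbon-carbon bond becomes a single bond, an aromatic carbon-nitrogen bond becomes a single bond, an aromatic carbon-oxygen bond becomes a single bond and an aromatic nitrogen-oxygen bond becomes a single bond. Membership goes by the changing bonds and by which of them share an atom, not by what else the molecule bears; the largest member has 10 non-hydrogen atoms.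

The reactant is a five-membered aromatic ring, running C3, C9, C1, N2, oxygen and back to C3. C3 and N2 are linked through the oxygen on one side and through C9 and C1 on the other. The new bond C3-N2 forms across this ring. C3-C9 drops to a single bond, C1-N2 drops to a single bond, and C1-C9 rises to a double bond. The product is bicyclic: the new bond is shared by a three-membered ring of C3, N2 and the oxygen and a four-membered ring of C3, N2, C1 and C9. C3 now bears four single bonds, to the amino nitrogen, the oxygen, N2 and C9, and N2 bears three, to C3, C1 and the oxygen.

Gas phase, electronic energies, barriers from the minimum at the reactant end of the path; the geometries come from B3LYP-D3(BJ)/def2-SVP. The barrier of this step: 80.3 kcal/mol at M06-2X/def2-TZVP; 79.0 kcal/mol at ωB97M-V/def2-TZVP; the move, -1.3 kcal/mol. In its class, 33 steps computed alike, the same change comes to -1.3 kcal/mol in the median and to between -1.9 kcal/mol and -1.1 kcal/mol in eight of ten: this step lies inside that span. The barrier at ωB97M-V/def2-TZVP of a next step computed alike is estimated by its barrier at M06-2X/def2-TZVP with the class's median added, give or take 0.6 kcal/mol: it held in eight of ten or more of these steps. This step itself: 80.3 kcal/mol at M06-2X/def2-TZVP against 79.0 kcal/mol at ωB97M-V/def2-TZVP, 1.3 kcal/mol apart; with the median added 79.0 kcal/mol, 0.0 kcal/mol apart: within the allowance. This step is itself among the 33 steps counted.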